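`CC[C@@:3](C1OCCO1)([C:2](=[O:8])[O-:6])[N+:7](=O)[O-:9]`

Notes to self, one step only. Start with what sits on the reacting carbons. C3 carries four groups: an ethyl group, a ring, the nitro group through N7, and the carboxylate through C2. The ring in the reactant is five-membered, with two oxygens and three carbons. Its carbon between the two oxygens is the atom bound to C3. C2 is the carboxylate carbon, with O8 drawn double and O6 drawn single, and O6 holds a formal minus charge. N7 holds a formal plus charge, with one oxygen drawn double and O9 drawn single, and O9 holds a formal minus charge. With four different groups on it, C3 is a stereocentre in the reactant as drawn.

The step as drawn: `CC[C@@:3](C1OCCO1)([C:2](=[O:8])[O-:6])[N+:7](=O)[O-:9]>>CC/[C:3](C1OCCO1)=[N+:7](\[O-])[O-:9].[C:2](=[O:8])=[O:6]`.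

The step drawn here, read from left to right, is a loss of carbon dioxide from a nitroacetate anion.

Reading the two sides: C2-C3 breaks, and it is the one bond drawn as breaking. C2 leaves with O6 and O8, and O6-C2 rises to a double bond. C3 keeps the ethyl group, the ring and N7 on the other fragment. On that side, C3-N7 rises to a double bond, and N7 then has two oxygens with formal minus charges. So the distance to watch is C2-C3.

Now the conventions. From here on, what follows is electronic energy at B3LYP-D3(BJ)/ma-def2-SVP (with p functions on hydrogen) in a conductor-like polarizable continuum model of water, with each barrier counted from the minimum at the reactant end of the path, wherever nothing else is named; the geometries were optimised in that medium too. Also, by bond order is meant the Wiberg bond order in the IAO basis, by charge the IAO charge. Along the path the bonds change in one stage.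

Look at C2-C3. 22% of the way along the stretch of the path in which the bonds change, the electronic energy at B3LYP-D3(BJ)/ma-def2-SVP (with p functions on hydrogen) in a conductor-like polarizable continuum model of water lies 4.3 kcal/mol above the minimum at the reactant end of the path; C2-C3 measures 1.78 Å (bond order 0.69).

Where does the transition state lie? The transition state comes at 65% of the stretch of the path in which the bonds change.

The bond to read there is again C2-C3. 65% of the way along the stretch of the path in which the bonds change, the electronic energy at B3LYP-D3(BJ)/ma-def2-SVP (with p functions on hydrogen) in a conductor-like polarizable continuum model of water lies 10.7 kcal/mol above the minimum at the reactant end of the path; C2-C3 measures 2.26 Å (bond order 0.24).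

The point at 65% of that stretch is not the path's end: its energy stands 6.0 kcal/mol above the minimum at the product end of the path. The step has a reaction energy that comes to 4.7 kcal/mol in electronic energy between the minima at the two ends of the path at B3LYP-D3(BJ)/ma-def2-SVP (with p functions on hydrogen) in a conductor-like polarizable continuum model of water.

How high is the barrier to breaking C2-C3? The path itself has a barrier that comes to 10.7 kcal/mol in electronic energy above the minimum at the reactant end of the path at B3LYP-D3(BJ)/ma-def2-SVP (with p functions on hydrogen) in a conductor-like polarizable continuum model of water. Beside it stands a barrier that comes to 15.4 kcal/mol in electronic energy above the minimum at the reactant end of the path at ωB97M-V/def2-TZVP//B3LYP-D3(BJ)/ma-def2-SVP (with p functions on hydrogen) in a conductor-like polarizable continuum model of water.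

And where along the stretch does C2-C3 reach half of its change? C2-C3 reaches half of its change at 49% of the stretch of the path in which the bonds change.

How far has C2-C3 gone at the transition state? At the transition state the breaking bond stands at 71% of its change in bond order; under 40% counts as early and over 60% as late, so it is late; the per cent of the stretch measures something else, the place on the way.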